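I begin with the drawing: `c1ccc([N-:2][N+:4]#[CH:8])cc1.CO[C:1]#[CH:5]>>CO[c:1]1[n:2](-c2ccccc2)[n:4][cH:8][cH:5]1`. A phenyl group sits on N2, which carries the formal negative charge. N4 beside it carries the formal positive charge. C8 bears one hydrogen. On the alkyne a methoxy group sits on C1, and C5 bears one hydrogen. C8-C5 forms and N2-C1 forms. The ring in the drawn product holds five atoms.

As drawn, from left to right, this step is a 1,3-dipolar cycloaddition of a nitrile imine to an alkyne.

Before any number, I retell what a forecaster expected from these structures. The forecaster reasoned that a nitrile imine would be a reactive partner of high energy. It reasoned that an alkyne with a methoxy group would be a good partner for that dipole. It expected the climb to be easy for that pair. The forecaster reasoned that the pi bonds of the alkyne and the pi system of the unstable dipole would be traded for two new sigma bonds and a stable ring. It expected a strongly negative reaction energy from that trade.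

Now I want the height of the saddle point. For all that comes, the level is ωB97M-V/def2-TZVP//B3LYP-D3(BJ)/def2-SVP in the gas phase, the energies are given in electronic energy and a barrier is counted from the separated molecules, unless something else is named. The saddle point stands at a barrier of 8.3 kcal/mol in electronic energy above the separated molecules at ωB97M-V/def2-TZVP//B3LYP-D3(BJ)/def2-SVP in the gas phase. On that height, the blind forecast of 10.0 kcal/mol for the barrier in electronic energy above the separated molecules at ωB97M-V/def2-TZVP//B3LYP-D3(BJ)/def2-SVP in the gas phase proved 1.7 kcal/mol too high, which counts as a hit.

That is bare electronic energy, so I go on through the other kinds. Zero-point energy is my next stop, and I get a barrier of 8.9 kcal/mol in electronic energy with zero-point energy above the separated molecules at ωB97M-V/def2-TZVP//B3LYP-D3(BJ)/def2-SVP in the gas phase. At B3LYP-D3(BJ)/def2-SVP in the gas phase, electronic energy with zero-point energy in place of electronic energy moves the barrier, counted from the separated molecules, by 0.6 kcal/mol: the two values count as about the same. Enthalpy comes next, with a barrier of 8.7 kcal/mol in enthalpy above the separated molecules at ωB97M-V/def2-TZVP//B3LYP-D3(BJ)/def2-SVP in the gas phase. At B3LYP-D3(BJ)/def2-SVP in the gas phase, enthalpy in place of electronic energy moves the barrier, counted from the separated molecules, by 0.4 kcal/mol: the two values count as about the same. Free energy is the kind I turn to now, and I write down a barrier of 20.2 kcal/mol in free energy (harmonic, 1 atm) above the separated molecules at ωB97M-V/def2-TZVP//B3LYP-D3(BJ)/def2-SVP in the gas phase. At B3LYP-D3(BJ)/def2-SVP in the gas phase, free energy (harmonic, 1 atm) in place of electronic energy raises the barrier, counted from the separated molecules, by 11.9 kcal/mol.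

The treatment of low modes after Grimme gives each vibration an entropy between that of a harmonic oscillator and that of a free rotor, the softer the vibration the closer to the rotor, while zero-point energy and enthalpy stay harmonic. Those low modes give me a barrier of 21.4 kcal/mol in free energy (low modes after Grimme, 1 atm) above the separated molecules at ωB97M-V/def2-TZVP//B3LYP-D3(BJ)/def2-SVP in the gas phase.

I change one thing more, the standard state. The harmonic free energy then stands at a barrier of 18.4 kcal/mol in free energy (harmonic, 1 M) above the separated molecules at ωB97M-V/def2-TZVP//B3LYP-D3(BJ)/def2-SVP in the gas phase. The treatment after Grimme then stands at a barrier of 19.5 kcal/mol in free energy (low modes after Grimme, 1 M) above the separated molecules at ωB97M-V/def2-TZVP//B3LYP-D3(BJ)/def2-SVP in the gas phase.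

Last question: where does the step lead? The path ends with a -112.8 kcal/mol reaction energy in electronic energy between the minima at the two ends of the path at ωB97M-V/def2-TZVP//B3LYP-D3(BJ)/def2-SVP in the gas phase. The same path carries a -108.9 kcal/mol reaction energy in electronic energy between the minima at the two ends of the path at B3LYP-D3(BJ)/def2-SVP in the gas phase. The two sides give a -117.6 kcal/mol reaction energy in electronic energy between the separate, relaxed molecules of the two sides at ωB97M-V/def2-TZVP//B3LYP-D3(BJ)/def2-SVP in the gas phase. The blind forecast of -78.0 kcal/mol for the reaction energy in electronic energy between the separate, relaxed molecules of the two sides at ωB97M-V/def2-TZVP//B3LYP-D3(BJ)/def2-SVP in the gas phase proved 39.6 kcal/mol too high.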